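Student: What happens to this sulfur ring when it opens, and what margin goes with the number quoted for the step?

Tutor: Start with the groups in the drawing, `COc1ccc([C:1]2=[CH:9][CH2:3][S:7][CH:2]=[CH:6]2)cc1>>COc1ccc(/[C:1]([CH:9]=[CH2:3])=[CH:6]/[CH:2]=[S:7])cc1`: a para-methoxyphenyl group sits on C1, the ring carbon between C9 and C6, and the sulfur S7 stands between C3 and C2. C3 carries two hydrogens, C2, C6 and C9 carry one each, and C1 carries none. The step drawn here, read from left to right, is a six-electron ring opening of a 2H-thiopyran, in which the bond from sulfur to the saturated ring carbon breaks, to an open-chain thiocarbonyl compound with a cis middle double bond. On the left, the reactant is a six-membered ring of C1, C9, C3, S7, C2 and C6, with its two carbon-carbon double bonds drawn at C9-C1 and C6-C2. On the right stands an open chain: S7 is the thiocarbonyl sulfur at one end, bonded to C2 alone, and C3 is a methylene end on C9 at the other, with the aryl ring as a branch at C1. S7-C3 breaks, and no pair of atoms that was apart on the left is newly bonded on the right. S7-C2 rises to a double bond, C3-C9 rises to a double bond, and C1-C6 rises to a double bond. C9-C1 drops to a single bond, and C6-C2 drops to a single bond.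

Reaction energies are differences between the reactant and the product, each at its lowest located minimum; only the level of the energy changes: the geometries are those of B3LYP-D3(BJ)/def2-SVP; the comparison is of electronic energies in the gas phase. From B3LYP-D3(BJ)/def2-SVP to ωB97M-V/def2-TZVP this step's reaction energy goes from 13.4 kcal/mol to 18.8 kcal/mol: the reaction energy shifts by +5.4 kcal/mol. Among the 290 steps counted for this class, shifts run from +3.8 kcal/mol to +7.0 kcal/mol in eight cases of ten, with a median of +5.6 kcal/mol; this step, one of those counted, lies inside that span. Given a further step of the class, its reaction energy at B3LYP-D3(BJ)/def2-SVP plus 5.6 kcal/mol stands for the one at ωB97M-V/def2-TZVP, with a margin of 1.8 kcal/mol (how far the span above reaches from its median); it is the shift's spread that the margin measures: how near either level comes to the true value is another matter. Applied to this step, the rule turns 13.4 kcal/mol into 19.0 kcal/mol (plus 5.6 kcal/mol); at ωB97M-V/def2-TZVP the calculation gives 18.8 kcal/mol, 0.2 kcal/mol away, inside the margin.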